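`C[SiH:6](C)[O:2]/[CH:4]=[CH:1]\[CH:9]=[N:3]\C(F)F`

N3-Si6 and O2-Si6 are the bonds you have to make and break in `C[SiH:6](C)[O:2]/[CH:4]=[CH:1]\[CH:9]=[N:3]\C(F)F>>C[SiH:6](C)[N:3](C(F)F)/[CH:9]=[CH:1]\[CH:4]=[O:2]`. As drawn, from left to right, this step is a 1,5-shift of a silyl group from oxygen to nitrogen. Now take the left side and ask what the molecule is. You have a silyl enol ether at one end of a chain of five atoms, O2, C4, C1, C9 and N3, and an imine at the other end. O2 holds the silicon, and N3 is the imine nitrogen, doubly bonded to C9. What stands at these reacting atoms? Si6 carries two methyl groups and a hydrogen, and N3 carries a difluoromethyl group. And the right side? Again you have one molecule, with an aldehyde at the C4 end, O2 being its carbonyl oxygen, and an enamine nitrogen at the C9 end. Which bond is new on the product side? N3-Si6 forms, and it is the third single bond at N3. Which bond is gone? O2-Si6 breaks. What happens along the chain between these two atoms? C4-O2 rises to a double bond, and C1-C4 drops to a single bond. C9-C1 rises to a double bond, and N3-C9 drops to a single bond. The class is one in which one molecule becomes another; energies, geometries and harmonic frequencies alike come from B3LYP-D3(BJ)/def2-SVP, gas phase; each reaction energy is the difference between the reactant and the product, each at its lowest located minimum: what the product side has, less what the reactant side has. This step's reaction energy is 0.3 kcal/mol in electronic energy and 0.7 kcal/mol with zero-point energy: a correction of +0.4 kcal/mol. Every vibration keeps some energy even at absolute zero, its zero-point energy; the number of molecules stays the same, so no free motion is traded for vibration: the correction comes from vibrations that have grown stiffer or softer. Whatever the class, over 14,077 computed steps in which one molecule becomes another, the largest with 26 non-hydrogen atoms, around a median of 0.0 kcal/mol, four in five of the corrections lie from -0.9 kcal/mol to +1.8 kcal/mol; for any such step of a class not counted here the electronic reaction energy stands as the estimate; margin 1.8 kcal/mol. In this one class 66 steps are counted: median correction +0.7 kcal/mol, four fifths of them between +0.3 kcal/mol and +1.0 kcal/mol; this step lies inside that range. Knowing the class sharpens the estimate: add 0.7 kcal/mol to the electronic reaction energy of a further step to reach the one with zero-point energy, margin 0.4 kcal/mol (how far that range reaches from its median); the two margins come from how far the corrections scatter; the error of the level itself is in neither. Worked on this step, the rule by the count of molecules keeps 0.3 kcal/mol; computed: 0.7 kcal/mol; 0.4 kcal/mol apart, inside the count's margin of 1.8 kcal/mol. The class's rule on this step: 0.3 kcal/mol plus 0.7 kcal/mol gives 1.0 kcal/mol, 0.3 kcal/mol from the computed 0.7 kcal/mol, inside the class's margin of 0.4 kcal/mol; here the class's rule comes nearer.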